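`c1coc([C@@:3]23[CH:4]=[CH:6][C@@H:9]([CH:11]=[CH:2]2)[CH2:1][CH2:5]3)c1`

A furyl group, bonded through the ring carbon next to its oxygen, sits on C3, and a hydrogen sits on C9; these two carbons are the bridgeheads of the reactant, and the methylene carbons C5 and C1 stand next to them. The step as drawn is `c1coc([C@@:3]23[CH:4]=[CH:6][C@@H:9]([CH:11]=[CH:2]2)[CH2:1][CH2:5]3)c1>>c1coc(-[c:3]2[cH:4][cH:6][cH:9][cH:11][cH:2]2)c1.[CH2:1]=[CH2:5]`. The step drawn here, read from left to right, is a retro-Diels-Alder loss of an alkene from a bicyclooctadiene to an arene. Three bridges link C3 and C9 in the reactant: one runs through C4 and C6, which share a double bond, one through C2 and C11, which share a double bond, and one through C5 and C1, which share a single bond. Two molecules stand on the product side. One is a phenylfuran, whose benzene ring is made up of C3, C4, C6, C9, C11 and C2 and carries the furyl group at C3. The other is ethene, made up of C1 and C5. Two bonds break, C3-C5 and C9-C1, and no bond joins atoms that are unbonded in the reactant. C1-C5 rises to a double bond. C3-C4, C3-C2, C6-C9 and C9-C11, drawn single in the reactant, gain double-bond character as bonds of the benzene ring. The comparison is of electronic energies in the gas phase; by reaction energy is meant the difference between the separate, relaxed molecules of the two sides; one set of geometries, optimised at B3LYP-D3(BJ)/def2-SVP, serves both levels. For this step the calculation gives a reaction energy of -6.0 kcal/mol at M06-2X/def2-TZVP and of -2.1 kcal/mol at ωB97M-V/def2-TZVP; the shift is +3.9 kcal/mol. In this class, with 149 steps counted, the median shift is +3.3 kcal/mol, with eight of ten between +2.9 kcal/mol and +3.8 kcal/mol; this step is among those counted and lies over that span. On a further step of the class, the class's rule gives its reaction energy at ωB97M-V/def2-TZVP as the one at M06-2X/def2-TZVP plus 3.3 kcal/mol, allowing 0.5 kcal/mol, that span's farthest reach from its median; it is the shift's spread that the margin measures: how near either level comes to the true value is another matter. This step by the rule: -6.0 kcal/mol plus 3.3 kcal/mol comes to -2.7 kcal/mol, where ωB97M-V/def2-TZVP gives -2.1 kcal/mol, 0.6 kcal/mol away, outside the margin.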